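The question asks how high the barrier of the step below is and on what that number depends. In the aldehyde `Fc1ccccc1C[CH:6]=[O:1]`, C6 is double-bonded to O1 and carries a methylene group leading to a benzene ring, with a ring fluorine beside the point of attachment. In the alcohol `FC(F)[CH2:8][OH:5]`, C8 carries a difluoromethyl group, the hydroxyl oxygen O5 with H5, and the hydrogen H8. The whole step is drawn as `FC(F)[CH2:8][OH:5].Fc1ccccc1C[CH:6]=[O:1]>>FC(F)[CH:8]=[O:5].Fc1ccccc1C[CH2:6][OH:1]`. The bonds H8-C8 and O5-H5 break, H8-C6 and H5-O1 form, C8-O5 rises to a double bond and C6-O1 drops to a single bond.

The step drawn here, read from left to right, is an uncatalysed transfer of two hydrogens from an alcohol to a carbonyl group.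

The forecaster reasoned that a transfer with no metal or acid to assist should be intrinsically difficult. It expected the bond from C8 to H8 to stretch far ahead of any gain from the new bond at C6. It argued that the fluorines should make the aldehyde formed at C8 a poor carbonyl compound. It judged the reduction at C6 to be normal and mildly favourable. The forecaster concluded that the step should be uphill overall. It reasoned that this should raise the barrier.

What follows is electronic energy at ωB97M-V/def2-TZVP on geometries from B3LYP-D3(BJ)/def2-SVP in the gas phase, with each barrier counted from the separated molecules, wherever nothing else is named. The calculation gives a 31.1 kcal/mol barrier in electronic energy above the separated molecules at ωB97M-V/def2-TZVP//B3LYP-D3(BJ)/def2-SVP in the gas phase. On the height of the climb, the blind forecast of 40.0 kcal/mol for the barrier in electronic energy above the separated molecules at ωB97M-V/def2-TZVP//B3LYP-D3(BJ)/def2-SVP in the gas phase lies 8.9 kcal/mol over the calculated value.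

Zero-point energy is the vibrational energy that a molecule keeps even in its lowest state. With this term included, the saddle point lies at a 28.3 kcal/mol barrier in electronic energy with zero-point energy above the separated molecules at ωB97M-V/def2-TZVP//B3LYP-D3(BJ)/def2-SVP in the gas phase. Enthalpy comes next, with a 27.6 kcal/mol barrier in enthalpy above the separated molecules at ωB97M-V/def2-TZVP//B3LYP-D3(BJ)/def2-SVP in the gas phase. Free energy brings a 41.2 kcal/mol barrier in free energy (harmonic, 1 atm) above the separated molecules at ωB97M-V/def2-TZVP//B3LYP-D3(BJ)/def2-SVP in the gas phase. Treating the low modes after Grimme brings a 42.3 kcal/mol barrier in free energy (low modes after Grimme, 1 atm) above the separated molecules at ωB97M-V/def2-TZVP//B3LYP-D3(BJ)/def2-SVP in the gas phase. Under the other standard state, the calculation has a 39.3 kcal/mol barrier in free energy (harmonic, 1 M) above the separated molecules at ωB97M-V/def2-TZVP//B3LYP-D3(BJ)/def2-SVP in the gas phase and a 40.4 kcal/mol barrier in free energy (low modes after Grimme, 1 M) above the separated molecules at ωB97M-V/def2-TZVP//B3LYP-D3(BJ)/def2-SVP in the gas phase.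

From where is the barrier counted? Counted from the complex, the climb comes to a 39.6 kcal/mol barrier in electronic energy above the complex of the two partners at ωB97M-V/def2-TZVP//B3LYP-D3(BJ)/def2-SVP in the gas phase. The same zero carries a 38.0 kcal/mol barrier in free energy (harmonic, 1 atm) above the complex of the two partners at ωB97M-V/def2-TZVP//B3LYP-D3(BJ)/def2-SVP in the gas phase. It also carries a 37.1 kcal/mol barrier in free energy (low modes after Grimme, 1 M) above the complex of the two partners at ωB97M-V/def2-TZVP//B3LYP-D3(BJ)/def2-SVP in the gas phase.

The step has a reaction energy of 8.3 kcal/mol in electronic energy between the separate, relaxed molecules of the two sides at ωB97M-V/def2-TZVP//B3LYP-D3(BJ)/def2-SVP in the gas phase. The blind forecast of 7.0 kcal/mol for the reaction energy in electronic energy between the separate, relaxed molecules of the two sides at ωB97M-V/def2-TZVP//B3LYP-D3(BJ)/def2-SVP in the gas phase lies 1.3 kcal/mol under the calculated value and counts as a hit. The path has a reaction energy of 12.3 kcal/mol in electronic energy between the minima at the two ends of the path at ωB97M-V/def2-TZVP//B3LYP-D3(BJ)/def2-SVP in the gas phase. The smaller basis has a reaction energy of 13.6 kcal/mol in electronic energy between the minima at the two ends of the path at B3LYP-D3(BJ)/def2-SVP in the gas phase.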